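A: How high is the barrier for this molecule?

B: Begin with the drawing, and read it from the left.

`CC(=O)Nn1c(S)nnc1Cc1c[s:1][c:5]([NH:3][C:6]([CH2:4]Cl)=[O:7])n1`

B: An acetyl group sits on a nitrogen, and that nitrogen hangs from a ring nitrogen of a triazole ring, which also carries a thiol group. A methylene group links the triazole ring to a thiazole ring, and C5 of that thiazole lies between S1 and the ring nitrogen. No bond forms or breaks, and the start and the end share this drawing. The moving part is C6-N3. N3 carries H3 and C5, while C6 carries O7 and C4, and C4 holds the chlorine. Everything turns on that link between the thiazole side and the chloroacetyl side.

The step is a turn around the bond from carbon to nitrogen of an N-aryl amide.

A: Name the source of the figures.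

B: Both energies and geometries were computed with a neural network potential named OrbMol v2.

A: Take the blind forecast before any figure.

B: The forecaster saw H3 beginning on the side of O7 and took the start for the less favoured cis-type amide, with the thiazole ring lying next to the chloromethyl group. It judged that the motion ran downhill to the normal trans-type secondary amide. It reasoned that the end form gained as the crowding between ring and chloromethyl group disappeared and as O7 found a favourable contact with the ring sulfur. It also thought the chlorine could sit anti to O7, easing dipole repulsion and lying near H3. At the transition state it pictured the conjugation of the nitrogen lone pair with the carbonyl as broken, and it weighed the electron-withdrawing chloromethyl group against the electron-poor thiazole and let them roughly cancel. It then estimated the barrier from the stable end form and took away the energy gap between the forms, because the climb began from the higher minimum. Finally it decided that the axis lost most of its double-bond character and stretched toward a single bond between a trigonal carbon and nitrogen.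

A: Now the calculation, and the first question again.

B: Gas-phase electronic energy is meant, counted from the starting form.

B: The profile gives a barrier of 11.8 kcal/mol.

A single initial conformer lies behind the barrier.

B: For the barrier the guess was 12.5 kcal/mol, 0.7 kcal/mol too high.

A: Where does the motion end up?

B: The end lies 8.4 kcal/mol below the start, and the same profile carries 20.2 kcal/mol for the reverse step. The forecast of -6.0 kcal/mol for the end minus the start was 2.4 kcal/mol too high.

A: What does the axis do?

B: C6-N3 is 1.46 Å at the top, against 1.38 Å at the outset and 1.36 Å at the finish. On the axis at the transition state the forecaster gave 1.44 Å, which is 0.02 Å too short.

A: Which atoms trade places around O7?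

B: The side of O7 is held by H3 at the outset and by C5 at the finish. At the outset the torsion O7-C6-N3-H3 is about 5°, at the top 69°, at the finish about 180°. At the top the torsion O7-C6-N3-C5 comes to -64°; it is about 170° at the outset and about 0° at the finish.

A: What shape does the nitrogen take along the way?

B: At the top H3 and C5 straddle the carbonyl plane and lean toward O7. At the top the total of the bond angles around N3 comes to about 340°; it is 358° at the outset and 360° at the finish.

A: Does anything else move with the axis?

B: A turn about C5-N3 comes with the motion. At the top the twist about C5-N3 (zero when flat) comes to about 35°; it is about 45° at the outset and about 0° at the finish. C6-C4 turns as well on the way. C6-C4 comes to 1.51 Å at the top, against 1.51 Å at the outset and 1.52 Å at the finish.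

A: Remind me what stands behind these energies.

B: The potential approximates ωB97M-V/def2-TZVPD.

A: Was any other saddle point searched for?

B: Just one of the two ways over the top was computed.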